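The groups on the reacting atoms can be read straight off `COc1ccccc1[C:4]1=[CH:2][C@@H:8](C)[N:1]=[N:6][CH2:7]1`. C4 carries a phenyl ring with a methoxy group at the ortho position. C2, its neighbour, carries one hydrogen. C8 carries a methyl group and one hydrogen, and it is the stereocentre of the molecule. C7 is a methylene group. N1 and N6 carry no substituents. The starting material is a six-membered ring with four carbons and two nitrogens. Walk round it from the aryl-bearing carbon: C4 is double-bonded to C2, C2 is single-bonded to C8, C8 is single-bonded to N1, N1 is double-bonded to N6, N6 is single-bonded to C7, and C7 is single-bonded back to C4. Each nitrogen is therefore tied into the ring by one single bond to carbon: N1 to C8 and N6 to C7. Cut those two and the ring opens, and the nitrogen pair can leave as a small molecule.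

The whole change as drawn is `COc1ccccc1[C:4]1=[CH:2][C@@H:8](C)[N:1]=[N:6][CH2:7]1>>COc1ccccc1[C:4](/[CH:2]=[CH:8]/C)=[CH2:7].[N:1]#[N:6]`. The two bonds that break are C8-N1 and C7-N6, both in the same step. C2-C4 drops to a single bond. C8-C2 rises to a double bond, and so does C4-C7. N6-N1 goes from the double bond drawn in the ring to the triple bond of `N#N`. What stays behind is the diene `[CH2:7]=[C:4](/[CH:2]=[CH:8]/C)c1ccccc1OC`, with the aryl group still on C4, a methylene end at C7 and the methyl group on C8. C8 is no longer a stereocentre, and C8-C2 is drawn trans, with the methyl group and C4 on opposite sides.

No structure was relaxed in a solvent: each number there rests on single points at the gas-phase geometries and is set against the gas phase; energies are electronic, at B3LYP-D3(BJ)/def2-SVP, the barrier counted from the minimum at the reactant end of the path; 0.5 kcal/mol or less counts as about the same. For this loss of nitrogen the calculation finds a barrier of 9.4 kcal/mol in the gas phase. In acetonitrile the conductor-like model raises the barrier by 1.7 kcal/mol and SMD raises it by 2.3 kcal/mol. In toluene the conductor-like model raises the barrier by 1.0 kcal/mol and SMD raises it by 1.3 kcal/mol. In the conductor-like model the barrier comes out 0.7 kcal/mol higher in acetonitrile than in toluene. By charge is meant the IAO charge. The labelled atoms are the ring carbons C2, C4, C7 and C8 and the ring nitrogens N1 and N6; at them C8-N1 and C7-N6 break, C2-C4 drops to a single bond, C8-C2 and C4-C7 rise to double bonds, and N6-N1 becomes a triple bond. Signs aside, the labelled atoms bear about as much charge at the transition state as at the reactant end of the path. Take 100 steps computed alike whose labelled atoms bear about as much charge, signs aside, at the transition state: acetonitrile in the conductor-like model lowers the barrier in 46 of them, leaves it about the same in 36 and raises it in 18; this step is among the 18 with the higher barrier; in SMD acetonitrile raises this step's barrier.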